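Notes to self, straight from the drawing: the alkene `C/[CH:7]=[CH:1]\C=O` has a methyl group on C7 and an aldehyde group on C1, and each of those two carbons carries one hydrogen. As drawn, the methyl group and the aldehyde group stand on the same side of the C7-C1 double bond. The carbonyl carbon of the aldehyde group is bonded directly to C1, so a carbon-oxygen double bond stands right next to the alkene. The other partner, `[CH2:5]=[S+:6][O-:3]`, is a chain of three heavy atoms: a methylene end, C5, with two hydrogens and no other substituent, double-bonded to S6, which carries a formal plus charge and is single-bonded to O3, which carries a formal minus charge.

The whole step as drawn: `[CH2:5]=[S+:6][O-:3].C/[CH:7]=[CH:1]\C=O>>C[C@@H:7]1[CH2:5][S:6][O:3][C@@H:1]1C=O`. The step drawn here, read from left to right, is a 1,3-dipolar cycloaddition of a sulfine (a thiocarbonyl oxide) to an alkene.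

Now what changes, atom by atom. Two bonds form. C5-C7 joins the methylene carbon to the alkene carbon that bears the methyl group, and O3-C1 joins the oxygen to the alkene carbon that bears the aldehyde group. C5-S6 drops to a single bond. C7-C1 drops to a single bond. S6-O3 is drawn as a single bond on both sides of the arrow. No bond is drawn as breaking. The formal charges on S6 and O3 are absent from the product, `C[C@@H:7]1[CH2:5][S:6][O:3][C@@H:1]1C=O`.

Walk round that product: C7, C5, S6, O3, C1 and back to C7. This is a ring of five atoms, with three carbons, one sulfur and one oxygen, and the sulfur is bonded directly to the oxygen. The methyl group stays on C7 and the aldehyde group stays on C1, and both of these ring carbons are drawn as stereocentres, each with one hydrogen. C5 is now a ring methylene between C7 and S6. The carbonyl of the aldehyde group is drawn as a double bond on both sides of the arrow, and it sits outside the ring.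

At the saddle point the reacting atoms form a ring of five atoms, and the shape is exo, with the carbonyl of the aldehyde group s-cis to the reacting C7-C1 double bond.

How far a bond has come means the share that it has made of its change in Wiberg bond order between the path's two ends; energies are electronic, at B3LYP-D3(BJ)/def2-SVP, in the gas phase, counted from the complex of the two partners. The barrier comes to 16.6 kcal/mol, the reaction energy to -32.9 kcal/mol. The saddle point in numbers: C5-C7 2.03 Å (bond order 0.49) and O3-C1 2.45 Å (bond order 0.23). On the mean the two forming bonds have come 36% of their way at the saddle point; the 299 steps of its class computed alike show a median of 37%, eight of ten between 33% and 39%: this step lies inside that span. These steps split at their median reaction energy, -30.6 kcal/mol: the more downhill half has its saddle points at a median of 36%, the other half at 38%: in this class the bonds have come less far at the saddle points of the more downhill steps; this step is of the more downhill half. Three classes, computed alike and ordered by their median reaction energies, each with that median and, behind it, the median of how far the bonds have come at its saddle points: an addition of a singlet carbene to an alkyne (a cyclopropene forms), 45 steps: -66.8 kcal/mol, 26%; this step's class, 299 steps: -30.6 kcal/mol, 37%; a loss of dinitrogen from a 2,5-disubstituted tetrazole to a nitrile imine, 74 steps: +20.4 kcal/mol, 68%. Within 4 points of the median of this step's class: there lie eight of ten or more of its steps, and so much a next step of the class has to allow for; less far the more downhill that next step is. Oxidised sulfur needs a larger basis than def2-SVP. On the same geometries the more reliable ωB97M-V/def2-TZVP gives this step a barrier of 25.2 kcal/mol and a reaction energy of -27.9 kcal/mol. At ωB97M-V/def2-TZVP the median reaction energy for this step's class would be about -27 kcal/mol in place of -30.6 kcal/mol.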